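Student: How high is the barrier for turning `C=CC1OC1=O` into `C=CC(=O)C=O`, and what does the saddle point look like?

Let me begin with what a forecaster could see and what was hidden. It had the two drawn structures, the list of changing bonds, the level and the medium. It had no number from any calculation.

Read the structures yourself, with labels: `C=[CH:4][CH:8]1[O:1][C:9]1=O>>C=[CH:4][C:9](=O)[CH:8]=[O:1]`. The reactant holds a ring of three atoms, C8, O1 and C9. C9 carries a carbonyl oxygen outside the ring, and C8 carries the vinyl group through C4. In the product the ring is gone. C9-O1 breaks. C8-C4 breaks. C9-C4 forms, so the vinyl group now sits on the ketone carbon. C8-O1 rises to a double bond, which makes C8 an aldehyde carbon. The reacting atoms at the saddle point form a ring of four atoms: C4, C8, O1 and C9.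

Now the forecast. The forecaster reasoned that opening the small ring and gaining a second carbonyl group would put the product well below the reactant. It thought that the vinyl group would migrate easily because its pi system could bridge C8 and C9. The forecaster argued that this bridging would spread positive character growing on C9 as the ring bond to oxygen stretched. The forecaster concluded that the barrier should be moderate for a shift of this kind. It pictured C9-O1 as strongly stretched, and it expected C8-C4 to be stretched to about the length of the new bond to C9. The forecaster judged the transition state central because the bond breaking would be advanced while the migrating group would still be shared.

Then the calculation, geometry before energy. The saddle point shows lengths of 1.85 Å for C8-C4 and 2.32 Å for C9-O1 and 1.96 Å for C9-C4 at the transition state. To ask how much bonding sits in those distances we need a convention: the charges are IAO charges and the bond orders are of Wiberg's kind, in the IAO basis, at B3LYP-D3(BJ)/def2-SVP on the data set's geometries. The migrating carbon keeps a C8-C4 bond order of 0.48 at the transition state and has a C9-C4 bond order of 0.40. For the ring bond to oxygen the calculation gives a C9-O1 bond order of 0.22, and beside it stands a C8-O1 bond order of 1.48. On how far each bond has come: C9-O1 stands at 84% of its change in bond order, C8-C4 stands at 54% of its change in bond order, and C9-C4 stands at 38% of its change in bond order. Over all three, on average the three forming and breaking bonds stand at 59% of their change in bond order. The charges at the two ends of the opened ring bond are a charge of 0.42 e on C9 and a charge of -0.52 e on O1.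

Now your question about height, which needs a word on energies: unless something else is named, an energy here is an electronic energy at B3LYP-D3/TZVP in the gas phase, and a barrier is counted from the reactant as the data set optimised it on its own. The energies are the RGD1 data set's own, at B3LYP-D3/TZVP; the set assigned the saddle point to this reaction with a trained classifier and reports no path followed from it at a DFT level; bond orders and charges are ours, at B3LYP-D3(BJ)/def2-SVP on the data set's geometries. The data set lists this step in the opposite direction: the side told here as the reactant is the one that it lists as the product, and the barrier told here is counted from the data set's own energies of the saddle point and of that side. For the climb the calculation gives a barrier in electronic energy at B3LYP-D3/TZVP in the gas phase (above the reactant as the data set optimised it on its own) that comes to 46.0 kcal/mol. Between the two sides it gives a reaction energy of -14.9 kcal/mol in electronic energy at B3LYP-D3/TZVP in the gas phase (between the molecules of the two sides, each as the data set optimised it on its own). For the way back it gives a reverse barrier of 60.8 kcal/mol in electronic energy at B3LYP-D3/TZVP in the gas phase (above the product as the data set optimised it on its own).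

That leaves the verdicts, item by item. On the bond from the vinyl carbon to its old partner: the blind forecast of 1.95 Å for C8-C4 at the transition state is 0.10 Å longer than the calculated value and counts as a hit. On the ring bond to oxygen: the forecast of 2.15 Å for C9-O1 is 0.17 Å shorter than the calculated value. On the position of the saddle point: the blind forecast that the transition state would be central holds: this is a central transition state. On the barrier: the blind forecast of 28.0 kcal/mol for the barrier in electronic energy at B3LYP-D3/TZVP in the gas phase (above the reactant as the data set optimised it on its own) lies 18.0 kcal/mol under the calculated value.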